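Which bonds change in this beta-lactam, and how high is its barrier?

Start with the groups on the reacting atoms in the drawing: `C[Si](C)(C)C[C@@H:1]1[CH2:3][N:9](C)[C:7]1=O>>C[N:9]=[C:7]=O.C[Si](C)(C)C[CH:1]=[CH2:3]`. C1 carries one hydrogen and a trimethylsilylmethyl group, C3 is a ring methylene, N9 carries a methyl group, and C7 is the carbonyl carbon.

As drawn, from left to right, this step is a [2+2] cycloreversion of a beta-lactam to an alkene and an isocyanate.

The reactant is a four-membered ring, closed in the order C1, C3, N9, C7 and back to C1, with a stereocentre at C1. Two bonds of that ring break, C1-C7 and C3-N9, and they lie opposite each other, so the ring comes apart into two molecules. One fragment holds N9 and C7, where N9-C7 rises to a double bond. C7 now bears two double bonds, one to N9 and one to oxygen, and that fragment is the isocyanate. The other fragment holds C1 and C3, where C1-C3 rises to a double bond. In this alkene C3 is a terminal methylene, and C1 bears one hydrogen and the trimethylsilylmethyl group.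

Geometries from B3LYP-D3(BJ)/def2-SVP; on them electronic energies in the gas phase, barriers from the reactant at its lowest located minimum.

60.0 kcal/mol at B3LYP-D3(BJ)/def2-SVP, 53.6 kcal/mol at B3LYP-D3(BJ)/def2-TZVP: this step's barrier moves by -6.4 kcal/mol between the two.

For that change the class's median is -4.8 kcal/mol over 43 steps computed alike; eight of ten lie between -5.3 kcal/mol and -4.2 kcal/mol; this step lies under the lower end of that span.

What to allow for on a next step of this class computed alike: 0.6 kcal/mol around the barrier at B3LYP-D3(BJ)/def2-SVP with the class's median added, as in eight of ten or more of these steps.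

With nothing added this step's barriers at B3LYP-D3(BJ)/def2-SVP and at B3LYP-D3(BJ)/def2-TZVP lie 6.4 kcal/mol apart; the sum with the median, 55.2 kcal/mol, is 1.6 kcal/mol off, outside the allowance.

This step is one of the 43 steps counted.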